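Which bonds have to be made and broken in `CC(=O)[N-:7][N+:8](C)=[CH2:1].N#CC[C:2]#[CH:5]>>CC(=O)[N:7]1[N:8](C)[CH2:1][C:2](CC#N)=[CH:5]1`, and what stands at the atoms involved?

The step drawn here, read from left to right, is a 1,3-dipolar cycloaddition of an azomethine imine to an alkyne.

Two bonds have to be made, C1-C2 and N7-C5, and none breaks outright: C1-N8 drops to a single bond, and C2-C5, the triple bond of the alkyne, becomes the double bond of the product. The azomethine imine `[CH2:1]=[N+:8](C)[N-:7]C(C)=O` is a chain of three atoms. C1 is an unsubstituted methylene end, double-bonded to N8; N8 carries the formal positive charge and a methyl group and is bonded to N7; N7 carries the formal negative charge and an acetyl group. The alkyne `[CH:5]#[C:2]CC#N` is terminal: C5 bears a hydrogen, and C2 bears a cyanomethyl group. The product `CC(=O)[N:7]1[CH:5]=[C:2](CC#N)[CH2:1][N:8]1C` is a five-membered ring of N7, N8, C1, C2 and C5 with no formal charges, and C1 is its methylene carbon. The new N7-C5 bond joins the acetyl-bearing nitrogen to the alkyne carbon that bears hydrogen, and the new C1-C2 bond joins the methylene end to the substituted alkyne carbon.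

Barriers are told in electronic energy, at B3LYP-D3(BJ)/def2-SVP; the geometries are those optimised in the gas phase, and a solvent model enters by single-point energies on them; barriers are heights above the separated molecules. From a conductor-like polarizable continuum model of acetonitrile to the SMD (solvation model based on density) continuum model of acetonitrile this step's barrier goes from 9.8 kcal/mol to 9.1 kcal/mol, a shift of -0.7 kcal/mol with the change of model. With 207 steps of this class counted, the barrier shifts by a median of -0.7 kcal/mol, in eight of ten steps by -1.3 kcal/mol to -0.3 kcal/mol; this step belongs to those counted and lies within that span. Turning to a further step of this class, take 0.7 kcal/mol off the value in the conductor-like model of acetonitrile, and the result estimates that step's barrier in the SMD model of acetonitrile, plus or minus 0.6 kcal/mol, the span's greatest distance from the median; the margin takes up the spread of the shift: how near a continuum model comes to a real solvent is another matter; more than half of the median shift is margin here (0.6 kcal/mol of 0.7 kcal/mol): the direction carries to a further step, the size much less so. For the step at hand, 9.8 kcal/mol less 0.7 kcal/mol gives 9.1 kcal/mol, the very value computed in the SMD model of acetonitrile, to the tenth; with nothing taken off the gap would be 0.7 kcal/mol.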